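`C[C:9]#[N+:5][N-:3][C:7](F)=[C:6](C)[CH3:2]`

A methyl group sits on the nitrile carbon C9 and fluorine on C7, and C2 is itself a methyl carbon on C6, in the reaction as drawn: `C[C:9]#[N+:5][N-:3][C:7](F)=[C:6](C)[CH3:2]>>C/[CH:9]=[N:5]/[N:3]=[C:7](/F)[C:6](C)=[CH2:2]`.

As drawn, from left to right, this step is a [1,6] shift of hydrogen from a methyl group, cis to the dipole on the far carbon of the vinyl group, to the nitrile carbon of an N-vinyl nitrile imine, giving an azine. This shift is one of two rival steps of this nitrile imine, and this calculation does not show it to beat the other, ring closure to a 4H-pyrazole; with fluorine on its inner carbon the product has an azine's skeleton, but strictly it is a hydrazonoyl fluoride.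

What is the reactant? It is an open chain running C2, C6, C7, N3, N5, C9, with a formal positive charge on N5, a formal negative charge on N3, a triple bond between N5 and C9 and a double bond between C6 and C7.

What is the product? It is an open chain with no formal charges and a methylene end at C2.

Which bonds to hydrogen change? The C2-H2 bond breaks and the H2-C9 bond forms, and on the product side C9 carries the former H2 beside its methyl group.

Which bonds between the heavy atoms change as drawn? C2-C6 rises to a double bond, and C7-N3 rises to a double bond. C6-C7 drops to a single bond, and N5-C9 drops to a double bond.

In this class one molecule becomes another; geometries, harmonic frequencies and energies are all computed at B3LYP-D3(BJ)/def2-SVP in the gas phase; both reaction energies are taken between the reactant and the product, each at its lowest located minimum, the reactant side's energy being taken off the product side's.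

This step's reaction energy: -20.8 kcal/mol in electronic energy, -20.1 kcal/mol with zero-point energy; the correction is +0.7 kcal/mol.

The correction is a change in zero-point energy, the energy that every vibration keeps even at absolute zero: as many molecules leave as entered, and what changes is how stiff the vibrations are.

Taking every class together, over 17,607 computed steps in which one molecule becomes another, none larger than 26 non-hydrogen atoms, the correction has a median of 0.0 kcal/mol, and four in five lie between -0.9 kcal/mol and +1.9 kcal/mol; so the rule by the count of molecules reads, for a step of no known class: its electronic reaction energy unchanged, with 1.9 kcal/mol as the margin.

Narrowed to this class (99 counted steps) the median correction is +0.7 kcal/mol and four in five fall between +0.3 kcal/mol and +1.0 kcal/mol; the step told here stands inside that range.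

On a further step of the class the estimate of the reaction energy with zero-point energy is its electronic reaction energy plus 0.7 kcal/mol, with a margin of 0.4 kcal/mol (how far that range reaches from its median: at least four in five of the counted steps stay within that margin); such a margin covers the correction alone and says nothing of how accurate either reaction energy is; a class whose margin is over half of its median (0.4 kcal/mol on 0.7 kcal/mol) settles the correction's sign in four cases of five and leaves its size between +0.3 kcal/mol and +1.0 kcal/mol: the sign carries over, the amount does not.

Here the rule by the count of molecules leaves -20.8 kcal/mol as it stands, and the calculation gives -20.1 kcal/mol: a gap of 0.7 kcal/mol, inside that rule's margin of 1.9 kcal/mol.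

The class's rule on this step: -20.8 kcal/mol plus 0.7 kcal/mol gives -20.1 kcal/mol, which is the computed value to the tenth; the nearer estimate is the class's. With the geometries unchanged, a better level, ωB97M-V/def2-TZVP, gives this step an electronic reaction energy of -28.4 kcal/mol.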